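A: Start with what the forecaster could see. It had the two drawn structures, `[NH2:7]c1[cH:1]coc1` and `[NH3+]C1=C=CO[CH-]1`, the list of bonds that change, the method and the medium. It had no energy, no geometry and no charge from any calculation.

B: And the drawing itself says what?

A: A five-membered ring with one oxygen, an amino group on one ring carbon, and H1 on the neighbouring ring carbon C1. C1-H1 breaks and N7-H1 forms. Nothing else on the list changes. The product is drawn with an ammonium nitrogen, a formally negative carbon next to the ring oxygen, and C1 carrying two double bonds inside the ring.

B: How did the forecaster get from there to a barrier?

A: The forecaster reasoned that the product pays for three things at once. It pictured a bent cumulated carbon inside a small ring, a ring that would no longer have the conjugated stabilisation of the starting furan (a mistake, as the cumulene is only a formal drawing: C1 holds an in-plane lone pair and the ring keeps its aromatic sextet), and separated charges that should find no relief from any surroundings. It therefore expected a strongly endothermic step. The forecaster concluded that the barrier would be very high as well.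

B: Anything about the transfer itself?

A: The forecaster argued that H1 would have to travel between two atoms that are not bonded to each other, through a sharply bent arrangement. It thought the nitrogen lone pair should be a willing receiver. It also thought that the ring carbon would give up its hydrogen reluctantly.

B: And the position of the saddle point?

A: The forecaster inferred that a strongly endothermic step should have its transition state close to the product. It expected C1-H1 to be stretched past the midpoint of the transfer and N7-H1 to be close to its final length.

B: Then the geometry. Where does H1 start, and where does it end?

A: In the optimised structures one finds C1-H1 measuring 1.09 Å at the reactant end of the path, and N7-H1 measuring 1.04 Å at the product end of the path.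

B: What about the new bond at the saddle point?

A: There the calculation has N7-H1 measuring 1.22 Å at the transition state. On this distance, the forecast of 1.28 Å for N7-H1 was 0.06 Å too long, which counts as a hit.

B: And the bond being given up?

A: The same structure shows C1-H1 measuring 1.66 Å. The forecast of 1.42 Å for C1-H1 was 0.24 Å too short.

B: Lengths are one measure. How far have the bonds come by bond order?

A: A convention for that: charges are IAO charges and bond orders are Wiberg bond orders in the IAO basis, at B3LYP-D3(BJ)/def2-SVP. The saddle point carries an N7-H1 bond order of 0.53 at the transition state and a C1-H1 bond order of 0.35. Expressed as progress, N7-H1 has covered 66% of the way to its product bond order, and C1-H1 has covered 68% of the way to its product bond order.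

B: Which of the two goes ahead?

A: C1-H1 and N7-H1 are about equally far along at the transition state, with a synchronicity of 0.99 at the transition state. Along the path the bonds change in one stage.

B: Do the charges move with the hydrogen?

A: For the carbon the analysis has -0.24 e on C1 at the reactant end of the path and -0.44 e on C1 at the transition state. The nitrogen carries -0.49 e on N7 at the reactant end of the path and -0.37 e on N7 at the transition state. The hydrogen has 0.15 e on H1 at the reactant end of the path and 0.26 e on H1 at the transition state.

B: So where along the path does the saddle point sit?

A: On average the two forming and breaking bonds stand at 67% of their change in bond order. As to its place, the blind forecast that the transition state would be late holds: this is a late transition state.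

B: Now the energies. What is being counted?

A: To fix that: unless something else is named, an energy here is an electronic energy at M06-2X/def2-TZVP on geometries from B3LYP-D3(BJ)/def2-SVP in the gas phase, and a barrier is counted from the minimum at the reactant end of the path. For the product side the calculation arrives at a reaction energy in electronic energy between the minima at the two ends of the path at M06-2X/def2-TZVP//B3LYP-D3(BJ)/def2-SVP in the gas phase that comes to 74.9 kcal/mol.

B: And how high is the climb?

A: The computed path has a barrier of 82.4 kcal/mol in electronic energy above the minimum at the reactant end of the path at M06-2X/def2-TZVP//B3LYP-D3(BJ)/def2-SVP in the gas phase. Against that number, the blind forecast of 78.0 kcal/mol for the barrier in electronic energy above the minimum at the reactant end of the path at M06-2X/def2-TZVP//B3LYP-D3(BJ)/def2-SVP in the gas phase was 4.4 kcal/mol too low.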